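Study notes, for later use: `CCOC(=O)[C:6]1=[C:5](C(=O)OC)[CH2:8][N:2]=[N:9][CH2:4]1>>CCOC(=O)[C:6]([C:5](C(=O)OC)=[CH2:8])=[CH2:4].[N:2]#[N:9]`.

The forecaster thought that a ring able to shed dinitrogen should have a very large driving force. It reasoned that a triple bond would be gained, that the weak azo linkage would be lost and that the ester groups would come into conjugation with the new diene. From that driving force the forecaster inferred that the transition state should be early. It expected the two carbon-nitrogen bonds to be elongated only modestly at the saddle. The forecaster judged that forming dinitrogen should bring the barrier well below that of a ring with no nitrogen in it. It also expected the esters to lower the barrier somewhat. The forecaster reasoned that the two methylene ends and the ester on each alkene carbon made the ring nearly symmetric, so both bonds should reach the same length.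

Now the drawing itself, slowly. The reactant is a six-membered ring. Going round it, C6 is double-bonded to C5, C5 is joined to C8, C8 to N2, N2 is double-bonded to N9, N9 is joined to C4, and C4 is joined back to C6. C6 carries the ethyl ester group and C5 the methyl ester group, while C8 and C4 are the methylene ends. On the right of the arrow stand the open diene, with those two methylene carbons at its termini, and free dinitrogen. C8-N2 and C4-N9 break. C8-C5 and C6-C4 each rise to a double bond, N2-N9 rises to a triple bond, and C5-C6 drops to a single bond.

As drawn, from left to right, this step is a retro-Diels-Alder loss of dinitrogen from a 3,6-dihydropyridazine to a diene.

The place to look is the pair of bonds that have to go. The optimised reactant has C8-N2 at 1.51 Å at the reactant end of the path and C4-N9 at 1.50 Å. Then the saddle point. Here the calculation has C8-N2 at 1.86 Å at the transition state, and the forecast of 2.10 Å for C8-N2 was 0.24 Å too long. The partner bond stands at C4-N9 at 1.82 Å; the forecast of 2.10 Å for C4-N9 was 0.28 Å too long. Side by side, C4-N9 at the transition state, 1.82 Å, is shorter than C8-N2, 1.86 Å.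

Next question: how much bonding is left at the saddle, and how much has appeared elsewhere in the ring? By bond order is meant the Wiberg bond order in the IAO basis, by charge the IAO charge, at B3LYP-D3(BJ)/def2-SVP. The two breaking bonds show a C8-N2 bond order of 0.56 at the transition state and a C4-N9 bond order of 0.58. Round the carbon chain the saddle point has a C8-C5 bond order of 1.29 and a C6-C4 bond order of 1.28, beside a C5-C6 bond order of 1.44. Between the two nitrogens sits an N9-N2 bond order of 2.39.

Charges next, each atom beside its own starting value. The reactant has N2 with a charge of -0.08 e at the reactant end of the path and N9 with a charge of -0.08 e. The saddle point has N2 with a charge of -0.05 e at the transition state and N9 with a charge of -0.04 e. The methylene ends start as C8 with a charge of -0.19 e at the reactant end of the path and C4 with a charge of -0.19 e. Across the saddle these read as C8 with a charge of -0.21 e at the transition state and C4 with a charge of -0.20 e.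

How far along is the saddle point, then? C8-N2 stands at 41% of its change in bond order, and C4-N9 stands at 39% of its change in bond order. On average the two breaking bonds stand at 40% of their change in bond order, and the blind forecast that the transition state would be early does not hold: the transition state is central. Comparing the two bonds with each other, at the transition state, C8-N2 and C4-N9 are about equally far along. Along the path C8-N2 and C4-N9 change together. The motion across the top is a mode with a single imaginary frequency of 527i cm-1. Of the stretching of the two breaking bonds in the imaginary mode, C8-N2 makes up 50%. The path runs in one stage.

The remaining question is the energy of all this. Energies are given in electronic energy at ωB97M-V/def2-TZVP//B3LYP-D3(BJ)/def2-SVP in the gas phase, unless something else is named, and a barrier is counted from the minimum at the reactant end of the path. Over the whole step the calculation arrives at a reaction energy of -39.0 kcal/mol in electronic energy between the minima at the two ends of the path at ωB97M-V/def2-TZVP//B3LYP-D3(BJ)/def2-SVP in the gas phase. Two continuum checks come next, for my own reference. Going from the gas phase to the SMD (solvation model based on density) continuum model of toluene at B3LYP-D3(BJ)/def2-SVP, in electronic energy, raises the barrier, counted from the reactant at its lowest located minimum, by 1.5 kcal/mol. Going from the gas phase to the SMD (solvation model based on density) continuum model of acetonitrile at B3LYP-D3(BJ)/def2-SVP, in electronic energy, raises the barrier, counted from the reactant at its lowest located minimum, by 2.5 kcal/mol. Back to the isolated molecule, for the height of the barrier itself: with the saddle point and the minima on both sides kept as optimised at B3LYP-D3(BJ)/def2-SVP, the barrier in electronic energy above the minimum at the reactant end of the path in the gas phase comes to 10.0 kcal/mol at B3LYP-D3(BJ)/def2-SVP, 9.4 kcal/mol at B3LYP/6-31G(d), 10.9 kcal/mol at M06-2X/6-311+G(d,p), 12.4 kcal/mol at PBE0-D3(BJ)/def2-TZVP and 12.2 kcal/mol at ωB97M-V/def2-TZVP. The blind forecast of 24.0 kcal/mol for the barrier in electronic energy above the minimum at the reactant end of the path at ωB97M-V/def2-TZVP//B3LYP-D3(BJ)/def2-SVP in the gas phase was 11.8 kcal/mol too high.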